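How far has the chlorine left the nitrogen by the time the ring carbon reaches it?

That is a good question to take slowly, and we begin with the reaction as drawn: `COC(=O)c1ccc([C:1]2([C:2](=[O:8])[N-:5][Cl:3])CC2)cc1>>COC(=O)c1ccc([C:1]2([N:5]=[C:2]=[O:8])CC2)cc1.[Cl-:3]`. As drawn, from left to right, this step is a Hofmann rearrangement of an N-haloamide anion to an isocyanate and a halide ion.

Now read the structures. The molecule holds a three-membered carbon ring. C1 is a member of that ring, and it also carries an aryl ring with an ester group on it. C1 is bonded to C2, the carbonyl carbon, which has a double bond to O8 and a single bond to N5. N5 bears the negative charge and the chlorine, Cl3. On the product side, C1 is bonded to N5, C2 stands between N5 and O8, and Cl3 has gone off as chloride. One bond forms, C1-N5, and two break, C1-C2 and N5-Cl3. C2-N5 rises to a double bond.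

Three changes at one small group of atoms raise a question at once: do they run through a single passage, or does an intermediate lie between the two sides? The path has a single stage, and its transition state has a single imaginary frequency of 424i cm-1.

What does that structure look like? The starting anion has N5-Cl3 at 1.82 Å at the reactant end of the path and C1-C2 at 1.54 Å. The saddle point has C1-N5 at 2.04 Å and C1-C2 at 1.67 Å and N5-Cl3 at 2.42 Å at the transition state. The new bond ends as C1-N5 at 1.42 Å at the product end of the path.

Lengths of different bonds are hard to set side by side, and a common scale helps here. For this purpose, by bond order is meant the Wiberg bond order in the IAO basis, by charge the IAO charge, at B3LYP-D3(BJ)/ma-def2-SVP (with p functions on hydrogen). On the chlorine side, N5-Cl3 has covered 64% of the way to its product bond order at the transition state. For the two bonds at the ring carbon, C1-C2 has covered 33% of the way to its product bond order, and C1-N5 has covered 26% of the way to its product bond order. That brings us to your question: along the path N5-Cl3 changes before C1-N5, and along the path C1-C2 lags behind N5-Cl3. Where does the structure lie between the two ends? The three forming and breaking bonds have made 41% of their change in bond order on average at the transition state, and this is a central transition state.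

Where has the negative charge gone by then? The reactant has Cl3 with a charge of -0.14 e at the reactant end of the path and N5 with a charge of -0.53 e. The saddle point has Cl3 with a charge of -0.71 e at the transition state and N5 with a charge of -0.33 e.

Only now do we ask how high the passage is and where the step ends. Here the level is ωB97M-V/def2-TZVP//B3LYP-D3(BJ)/ma-def2-SVP (with p functions on hydrogen) in a conductor-like polarizable continuum model of water, energies are told in electronic energy and a barrier is measured from the reactant at its lowest located minimum, save where something else is named; the geometries were optimised in that medium too. For this passage the calculation gives a barrier of 20.9 kcal/mol in electronic energy above the reactant at its lowest located minimum at ωB97M-V/def2-TZVP//B3LYP-D3(BJ)/ma-def2-SVP (with p functions on hydrogen) in a conductor-like polarizable continuum model of water. The step ends with a -33.6 kcal/mol reaction energy in electronic energy between the separate, relaxed molecules of the two sides at ωB97M-V/def2-TZVP//B3LYP-D3(BJ)/ma-def2-SVP (with p functions on hydrogen) in a conductor-like polarizable continuum model of water.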